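`CN(C)C(=O)c1cc[c:4](-[c:8]2[n:6][o:1][c:2](=O)[o:7]2)o1`

Bonds to keep straight in this one: C4-N6 forms, and C4-C8, N6-O1 and C2-O7 break. The reaction as drawn: `CN(C)C(=O)c1cc[c:4](-[c:8]2[n:6][o:1][c:2](=O)[o:7]2)o1>>CN(C)C(=O)c1cc[c:4]([N:6]=[C:8]=[O:7])o1.O=[C:2]=[O:1]`

As drawn, from left to right, this step is a loss of carbon dioxide from a dioxazolone to an isocyanate (the Lossen type).

Reading the labels off the reactant: C4 is the furan carbon that carries the five-membered ring, and the furan's other carbon next to its oxygen carries the dimethylamide group. The five-membered ring runs C8, N6, O1, C2, O7 and closes back on C8, with a double bond between C8 and N6 and a carbonyl oxygen on C2. In the reactant N6 is bonded to C8 and O1, and C4 is bonded to C8. On the product side C4 carries N6, N6 carries C8, and C8 carries O7, which is the chain in `CN(C)C(=O)c1cc[c:4]([N:6]=[C:8]=[O:7])o1`. C2 leaves with O1 and its carbonyl oxygen as `O=[C:2]=[O:1]`. C8-O7 rises to a double bond, and O1-C2 rises to a double bond. So C4 trades C8 for N6 as its partner, and the ring comes apart into two molecules.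

Two conventions for these notes. Unless something else is named, barriers are counted from the minimum at the reactant end of the path and given in electronic energy, in the gas phase, at B3LYP-D3(BJ)/def2-SVP. By bond order is meant the Wiberg bond order in the IAO basis.

Atoms to watch on the climb: C4 and N6 across their gap, then the ring bonds N6-O1 and C2-O7, with C4-C8 beside them. Once 24% of the stretch of the path in which the bonds change lies behind, the electronic energy at B3LYP-D3(BJ)/def2-SVP in the gas phase has come to 37.0 kcal/mol above the minimum at the reactant end of the path; C4-N6 measures 2.19 Å (bond order 0.10), C4-C8 measures 1.49 Å (0.93), N6-O1 measures 1.79 Å (0.57), C2-O7 measures 1.89 Å (0.40).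

How high is the saddle? The calculation finds a barrier that comes to 40.0 kcal/mol in electronic energy above the minimum at the reactant end of the path at B3LYP-D3(BJ)/def2-SVP in the gas phase. Next to it stands a barrier that comes to 43.1 kcal/mol in electronic energy above the minimum at the reactant end of the path at ωB97M-V/def2-TZVP//B3LYP-D3(BJ)/def2-SVP in the gas phase.

Where on the path does the transition state lie? 33% of the stretch of the path in which the bonds change lies before the transition state. The four forming and breaking bonds have made 43% of their change in bond order at the transition state, on average: by that measure (under 40% early, over 60% late) it is central; where it lies on the way, in per cent of the stretch, is another measure.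

How do the ring bonds stand against the bonds at C4 at the transition state? N6-O1 is further along than C4-N6 at the transition state, and at the transition state, C2-O7 is further along than C4-C8. At the transition state, C4-C8 and C4-N6 are about equally far along.

Do C4-N6, C4-C8, N6-O1 and C2-O7 change together or one after the other? Along the path N6-O1 changes before C4-N6, and along the path C2-O7 changes before C4-C8. Along the path the bonds change in one stage. For the ring bonds, C2-O7 has made half of its change by 20% of the stretch of the path in which the bonds change, and N6-O1 has made half of its change by 27% of that stretch. At C4, C4-N6 has made half of its change by 55% of that stretch, and C4-C8 has made half of its change by 66% of that stretch.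

At C4 the bonds to read are C4-N6 and C4-C8, with N6-O1 and C2-O7 beside them. Once 98% of the stretch of the path in which the bonds change lies behind, the electronic energy at B3LYP-D3(BJ)/def2-SVP in the gas phase has come to 19.2 kcal/mol below the minimum at the reactant end of the path; C4-N6 measures 1.41 Å (bond order 0.97), C4-C8 measures 2.01 Å (0.09), N6-O1 measures 2.70 Å (0.00), C2-O7 measures 2.57 Å (0.01).

The path goes on beyond the point at 98% of that stretch: the energy there is still 29.5 kcal/mol above the minimum at the product end of the path. The step comes out with a -48.7 kcal/mol reaction energy in electronic energy between the minima at the two ends of the path at B3LYP-D3(BJ)/def2-SVP in the gas phase.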